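How far along its path does the saddle point of this step lie, and where does it stand among the steps of its class?

The reactant end of the path, before any bond has started to change, holds two separate molecules, and the step as drawn runs `CC/[CH:9]=[N+:3](/C)[O-:7].C[CH:6]=[S:1]>>CC[C@H:9]1[N:3](C)[O:7][C@@H:6](C)[S:1]1`. The nitrone `CC/[CH:9]=[N+:3](/C)[O-:7]` has C9 double-bonded to N3, and C9 carries an ethyl group and one hydrogen. N3 carries a methyl group and O7, with a formal positive charge on N3 and a formal negative charge on O7. The thiocarbonyl compound `C[CH:6]=[S:1]` has C6 double-bonded to S1, and C6 carries a methyl group and one hydrogen, while S1 carries nothing else. The product `CC[C@@H]1S[C@H](C)ON1C` is a saturated five-membered ring of two carbons, one nitrogen, one oxygen and one sulfur.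

The step drawn here, read from left to right, is a 1,3-dipolar cycloaddition of a nitrone to a thiocarbonyl group.

Two bonds form between the molecules. C9-S1 forms between the substituted carbon of the nitrone and the sulfur of the thiocarbonyl group. O7-C6 forms between the nitrone oxygen and the thiocarbonyl carbon. C9 and O7 are the two ends of the three-atom chain C9, N3, O7, and each end gains one new bond; C6 and S1 are the two atoms of the thiocarbonyl group, and each of them gains one as well. Within the molecules, C9-N3 drops to a single bond, and S1-C6 drops to a single bond. Around the finished ring the atoms run C9, N3, O7, C6, S1 and back to C9.

The groups at the reacting atoms stay where they are drawn. The ethyl group and the hydrogen remain on C9, and the methyl group and the hydrogen remain on C6. O7 and S1 bear no substituent, and each ends with two single bonds in the ring. The methyl group on N3 stands next to the reacting atoms C9 and O7, and N3 ends neutral, with three single bonds. C9 and C6 are both stereocentres in the product as drawn. The transition state of this step has the exo shape.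

A bond's progress is the share made of its change in Wiberg bond order from end to end of the path; the energies, electronic, in the gas phase, at B3LYP-D3(BJ)/def2-SVP, count from the complex of the two partners. 3.1 kcal/mol up to the saddle point, -18.9 kcal/mol from end to end of the path. The saddle point in numbers: C9-S1 2.60 Å (bond order 0.27) and O7-C6 2.02 Å (bond order 0.38). On the mean the two forming bonds have come 31% of their way at the saddle point; the 32 steps of its class computed alike show a median of 34%, eight of ten between 28% and 39%: this step lies inside that span. Halved at the median of their reaction energies, -15.2 kcal/mol, these steps show a median of 32% at the saddle points of the more downhill half and of 37% in the other half: in this class the bonds have come less far at the saddle points of the more downhill steps; this step is of the more downhill half. Three classes, computed alike and ordered by their median reaction energies, each with that median and, behind it, the median of how far the bonds have come at its saddle points: a 1,3-dipolar cycloaddition of an azide to an alkyne, 154 steps: -66.5 kcal/mol, 22%; this step's class, 32 steps: -15.2 kcal/mol, 34%; a loss of dihydrogen from a five-membered ring (a 1,4-elimination across the ring), 160 steps: +9.0 kcal/mol, 46%. Eight of ten or more of the steps of this step's class keep within 6 points of its median; allow for as much on a next step of the class; less far the more downhill that next step is.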